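Read as drawn, `C[N+:6](=[CH2:9])[N-:4]C(=O)c1ccccc1` has a three-atom unit in which N6 carries the formal positive charge and N4 the formal negative charge. N6 bears a methyl group and is double-bonded to the methylene end C9, and N4 bears the benzoyl group, with the carbonyl carbon attached directly to that nitrogen. Its partner `C[C:2]#[CH:1]` has two different alkyne carbons: C1 carries a hydrogen, and C2 carries the methyl group.

The two ends of the unit, C9 and N4, have to bond to the two alkyne carbons, and this can happen in two ways. The substituted carbon at nitrogen path, `C[N+:6](=[CH2:9])[N-:4]C(=O)c1ccccc1.C[C:2]#[CH:1]>>C[N:6]1[CH2:9][CH:1]=[C:2](C)[N:4]1C(=O)c1ccccc1`, forms C9-C1 and N4-C2 and places the methyl-bearing carbon on N4 in `CC1=CCN(C)N1C(=O)c1ccccc1`. The substituted carbon at carbon path, `C[N+:6](=[CH2:9])[N-:4]C(=O)c1ccccc1.C[C:2]#[CH:1]>>C[N:6]1[CH2:9][C:2](C)=[CH:1][N:4]1C(=O)c1ccccc1`, forms C9-C2 and N4-C1 and places the methyl-bearing carbon on C9 in `C[C:2]1=[CH:1][N:4](C(=O)c2ccccc2)[N:6](C)[CH2:9]1`. Each product holds a five-membered ring, and the two are isomers that differ in where the methyl group stands. On both paths C9-N6 drops to a single bond, and the alkyne bond between C1 and C2 drops to a double bond.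

Which of the two should have the lower barrier? The forecaster reasoned that the benzoyl group would draw charge from N4 into the carbonyl. The forecaster mistakenly expected that the highest filled orbital of the unit would be weighted toward C9, whereas in an azomethine imine such as this it is weighted toward the end nitrogen, N4. The forecaster thought that propyne would take part through its empty orbital. That orbital, the forecaster supposed, should have its larger lobe on C1 because the methyl group would push coefficient away from C2, but this is probably mistaken, as a methyl group usually shifts the filled π orbital that way rather than the empty one. From these premises, the forecaster argued that pairing the two large lobes would join C9 to C1 and leave N4 to bond to C2. The forecaster expected that the substituted carbon at nitrogen path would have the lower barrier.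

Unless the sentence names something else, read every energy as electronic energy at ωB97M-V/def2-TZVP on geometries from B3LYP-D3(BJ)/def2-SVP in the gas phase and every barrier as measured from the separated molecules. The blind forecast that the substituted carbon at nitrogen path would have the lower barrier does not hold: the barrier in electronic energy above the separated molecules at ωB97M-V/def2-TZVP//B3LYP-D3(BJ)/def2-SVP in the gas phase on the substituted carbon at nitrogen path, 13.7 kcal/mol, and that on the substituted carbon at carbon path, 14.6 kcal/mol, are about the same.

For what follows on the transition states, bond orders are Wiberg bond orders in the IAO basis and charges are IAO charges, at B3LYP-D3(BJ)/def2-SVP. The optimised structure has C9-C1 at 2.12 Å and N4-C2 at 2.51 Å at the transition state of the substituted carbon at nitrogen path. At the transition state of the substituted carbon at nitrogen path, C9-C1 is further along than N4-C2. Its rival has C9-C2 at 2.22 Å and N4-C1 at 2.29 Å at the transition state of the substituted carbon at carbon path. As to the position on the reaction coordinate, the transition state is early in both paths.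

Returning to the barriers themselves, the barrier in electronic energy above the separated molecules at ωB97M-V/def2-TZVP//B3LYP-D3(BJ)/def2-SVP in the gas phase of the substituted carbon at carbon path and that of the substituted carbon at nitrogen path lie 0.9 kcal/mol apart, which counts as about the same. In the calculation, the substituted carbon at nitrogen path and the substituted carbon at carbon path lie too close to name a winner.

The charges at the two saddle points are the next thing to compare. At the methylene end, the charge on C9 at the transition state of the substituted carbon at nitrogen path, -0.13 e, and that at the transition state of the substituted carbon at carbon path, -0.15 e, are about the same. At the nitrogen that bears the benzoyl group, the charge on N4 at the transition state of the substituted carbon at carbon path, -0.31 e, is more positive than that at the transition state of the substituted carbon at nitrogen path, -0.35 e. The alkyne carbons carry a charge of -0.27 e on C1 at the transition state of the substituted carbon at nitrogen path and a charge of 0.03 e on C2. Their counterparts on the rival path carry a charge of -0.18 e on C1 at the transition state of the substituted carbon at carbon path and a charge of -0.07 e on C2.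

Beyond the saddle points stand the two products, and the reaction energy in electronic energy between the separate, relaxed molecules of the two sides at ωB97M-V/def2-TZVP//B3LYP-D3(BJ)/def2-SVP in the gas phase on the substituted carbon at nitrogen path, -58.8 kcal/mol, and that on the substituted carbon at carbon path, -58.7 kcal/mol, are about the same. A second pair of barriers completes the comparison, and the barrier in electronic energy above the separated molecules at B3LYP-D3(BJ)/def2-SVP in the gas phase on the substituted carbon at carbon path, 10.0 kcal/mol, is higher than that on the substituted carbon at nitrogen path, 8.3 kcal/mol.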